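Notes for later: the bonds to deal with in `C[C:10]1=[CH:2][CH2:9][S:1](=O)(=O)[CH2:4][CH:5]=[C:3]1C#N>>C/[C:10]([CH:2]=[CH2:9])=[C:3](\C#N)[CH:5]=[CH2:4].O=[S:1]=O` are C9-S1 and C4-S1, two bonds to break, both at S1.

The step drawn here, read from left to right, is a cheletropic loss of sulfur dioxide from a 2,7-dihydrothiepine 1,1-dioxide to a hexa-1,3,5-triene whose middle double bond is cis along the chain.

In the triene that forms, the chain runs cis through the middle double bond, so the two other groups on that bond, one of them a methyl group, stand cis to each other; whether the bond is labelled E or Z depends only on the priority ranks of its groups.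

The reactant `C[C:10]1=[CH:2][CH2:9][S:1](=O)(=O)[CH2:4][CH:5]=[C:3]1C#N` is a seven-membered ring. S1 carries two oxo oxygens and sits between two methylene carbons, C9 and C4, each with two hydrogens. C9 is attached to C2, which bears one hydrogen and is double-bonded to C10, the ring carbon with the methyl group. C4 is attached to C5, which bears one hydrogen and is double-bonded to C3, the ring carbon with the cyano group. A single bond joins C3 to C10 and closes the ring. The drawing joins no pair of atoms that started apart: all the new bonding is between neighbours. C9-C2 and C5-C4 each rise to a double bond, which leaves C9 and C4 as methylene ends of an open chain. C10-C3 rises to a double bond, while C2-C10 and C3-C5 each drop to a single bond. That chain is `C=C/C(C)=C(/C#N)C=C`, and S1 leaves with its two oxygens as `O=S=O`.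

Electronic energies in the gas phase, barriers from the reactant at its lowest located minimum; both levels on geometries from B3LYP-D3(BJ)/def2-SVP.

The barrier of this step: 19.8 kcal/mol at B3LYP/def2-SVP; 21.3 kcal/mol at B3LYP-D3(BJ)/def2-SVP; the move, +1.5 kcal/mol.

That move has a median of +1.6 kcal/mol in its class (109 steps computed alike) and runs from +0.8 kcal/mol to +1.8 kcal/mol in eight of ten: this step lies inside that span.

What carries over to a next step computed alike is the barrier at B3LYP/def2-SVP plus the class's median, with an allowance of 0.8 kcal/mol, as an estimate of the barrier at B3LYP-D3(BJ)/def2-SVP: the sum lay that near in eight of ten or more of the steps counted.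

This step's own barriers, 19.8 kcal/mol at B3LYP/def2-SVP and 21.3 kcal/mol at B3LYP-D3(BJ)/def2-SVP, differ by 1.5 kcal/mol; the class's median added gives a sum of 21.4 kcal/mol, 0.1 kcal/mol away: within the allowance.

The 109 steps counted do not include this step. B3LYP-D3(BJ)/def2-SVP puts this step's barrier too low: on the same geometries ωB97M-V/def2-TZVP gives 37.7 kcal/mol.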